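Student: Given `Fc1ccccc1[C:8]([CH:3]=[C:2]=[O:9])=[O:6].C1C[C:5](=[O:4])C1>>Fc1ccccc1[C:8]1=[CH:3][C:2](=[O:9])[O:4][C:5]2(CCC2)[O:6]1`, which bonds have to be made and broken, and what do two kinds of calculation say about the barrier of this step?

Tutor: Two bonds have to be made, O6-C5 and C2-O4, and none of the drawn bonds breaks. As drawn, from left to right, this step is a [4+2] cycloaddition of an alpha-oxoketene with a carbonyl compound to a 1,3-dioxin-4-one.

Let us take the two molecules in turn. The one on the left is a ketene: C2 carries O9 and is joined to C3 by a double bond, giving two cumulated double bonds at C2. C3 bears one hydrogen and is bonded to C8, a ketone carbon whose oxygen is O6. C8 also carries a phenyl ring with a fluorine on the ring carbon next to the point of attachment. O6, C8, C3 and C2 make up a chain of four atoms. The other molecule is cyclobutanone: C5 is its carbonyl carbon, O4 is its oxygen, and C5 belongs to a four-membered ring with three methylene groups.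

The two ends of the chain meet the two atoms of that carbonyl group, O6 at C5 and C2 at O4. Along the chain, O6-C8 drops to a single bond, C8-C3 rises to a double bond, and C3-C2 drops to a single bond. In the partner, C5-O4 drops to a single bond.

New in the product is a six-membered ring of O6, C5, O4, C2, C3 and C8. C5 now bears two oxygens and is the spiro centre shared with the four-membered ring, and C2 bears O4 beside its carbonyl oxygen O9.

On geometries from B3LYP-D3(BJ)/def2-SVP throughout: electronic energies in the gas phase, with barriers from the complex of the two partners. The barriers here count from the complex to which the two molecules first bind: at B3LYP-D3(BJ)/def2-SVP it lies 9.0 kcal/mol below them, and from them the barrier would read -1.6 kcal/mol, a negative number. The depth of the complex is no sharp number here: in a double-zeta basis close partners borrow each other's basis functions, and that lowers both the complex and the transition state by a few kcal/mol against the separated molecules. This step's barrier reads 7.4 kcal/mol at B3LYP-D3(BJ)/def2-SVP and 10.7 kcal/mol at ωB97M-V/def2-TZVP, a move by +3.3 kcal/mol. Of its class 248 steps are computed alike: for them that move has a median of +3.2 kcal/mol, and eight of ten lie between +2.1 kcal/mol and +3.8 kcal/mol: this step lies inside that span. What to allow for on a next step of this class computed alike: 1.1 kcal/mol around the barrier at B3LYP-D3(BJ)/def2-SVP with the class's median added, as in eight of ten or more of these steps. On this step itself 7.4 kcal/mol with the median added gives 10.6 kcal/mol, 0.1 kcal/mol from the 10.7 kcal/mol at ωB97M-V/def2-TZVP: within that allowance; with nothing added the two barriers lie 3.3 kcal/mol apart; this step is one of the 248 steps counted.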